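Reading `c1ccc([C:3]#[N+:9][CH2-:2])cc1.Fc1cccc([C:6]#[CH:7])c1>>Fc1cccc([C:6]2=[CH:7][CH2:2][N:9]=[C:3]2c2ccccc2)c1` for the bonds to make and break: C3-C6 and C2-C7 form, and nothing breaks outright.

The step drawn here, read from left to right, is a 1,3-dipolar cycloaddition of a nitrile ylide to an alkyne.

The ylide is a chain of three atoms: C3, N9 and C2. C3 carries an unsubstituted phenyl ring and is joined to N9 by a triple bond as drawn. N9 bears the formal plus charge. C2 is a methylene end with two hydrogens and the formal minus charge, joined to N9 by a single bond. The two formal charges cancel, so the molecule is neutral overall.

The alkyne is a terminal one, with C6-C7 drawn as a triple bond. C7 carries the single alkyne hydrogen. C6 carries a phenyl ring with a fluorine meta to the point of attachment. Neither alkyne carbon bears a formal charge.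

Now which end meets which, as drawn. C3, the phenyl-bearing end of the ylide, bonds to C6, the aryl-bearing end of the alkyne. C2, the methylene end, bonds to C7, the end with the hydrogen. No hydrogen changes its atom: C2 keeps both of its own and C7 keeps its one. Neither aryl ring has a bond that changes, and the fluorine stays where it is.

The product is a neutral molecule with a new five-membered ring made of C3, C6, C7, C2 and N9, so the ring holds one nitrogen and four carbons. Two double bonds lie in that ring: C6-C7 and a carbon-nitrogen one at C3. The formal charges are gone, C2 is now a ring methylene between C7 and N9, and the two aryl rings stand on neighbouring ring carbons.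

Counted from the separated molecules; in this class two molecules meet at the saddle point; all at B3LYP-D3(BJ)/def2-SVP in the gas phase, the geometries and harmonic frequencies too.

Vibrations keep half a quantum each even at absolute zero: the zero-point energy; its change on the way to the saddle point goes into the barrier.

The barrier goes from 2.6 kcal/mol in electronic energy to 2.9 kcal/mol with zero-point energy: by +0.3 kcal/mol.

Four in five of 31 counted reactions of the class show a correction from +0.4 kcal/mol to +1.1 kcal/mol, median +0.7 kcal/mol.

A margin of 0.4 kcal/mol around the electronic barrier plus 0.7 kcal/mol took in at least four in five of these reactions: keep it for a further reaction.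

For this reaction the sum is 3.3 kcal/mol, the computed barrier 2.9 kcal/mol: a gap of 0.4 kcal/mol, inside the margin.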